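How high is the barrier of the step below, and how does its number depend on where the count starts, on the level of theory and on the medium?

The ring of atoms in which the bonds change comes straight from the reaction as drawn, `c1ccc(-[c:4]2[cH:1][cH:7]o[cH:8]2)cc1.FC(F)(F)[CH:9]=[O:2]>>FC(F)(F)[C@@H:9]1[C@@H:8]2O[C@@H:7]([CH:1]=[C:4]2c2ccccc2)[O:2]1`. Six atoms make up this ring at the transition state: C8, C4, C1 and C7 from `c1ccc(-[c:4]2[cH:1][cH:7]o[cH:8]2)cc1`, and C9 and O2 from `[O:2]=[CH:9]C(F)(F)F`. C4 carries the phenyl group, and C9 carries the trifluoromethyl group. The new bonds are C8-C9 and C7-O2. C4-C1 rises to a double bond, C8-C4 and C1-C7 each drop to a single bond, and C9-O2 drops to a single bond. The ring oxygen stays bonded to C7 and C8, and it bridges them in the product. The transition state is exo, with the trifluoromethyl group as the reference group.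

The step drawn here, read from left to right, is a hetero-Diels-Alder reaction of a diene with a heterodienophile.

Which number belongs to the saddle point of this step, and which other numbers stand beside it once the zero, the level or the medium changes? Unless the sentence names something else, read every energy as electronic energy at ωB97M-V/def2-TZVP on geometries from B3LYP-D3(BJ)/def2-SVP in the gas phase and every barrier as measured from the separated molecules. On that convention the calculation assigns the step a 13.1 kcal/mol barrier above the separated molecules, in electronic energy at ωB97M-V/def2-TZVP//B3LYP-D3(BJ)/def2-SVP in the gas phase.

The count can also start from a second place. The two partners form a complex, the minimum at the reactant end of the path, and this minimum serves as a zero of its own. Counted from there, the step has an 18.7 kcal/mol barrier above the complex of the two partners, in electronic energy at ωB97M-V/def2-TZVP//B3LYP-D3(BJ)/def2-SVP in the gas phase. How far apart do the two zeros lie at the level of the geometry? Counted from the complex of the two partners the barrier in electronic energy at B3LYP-D3(BJ)/def2-SVP in the gas phase is 8.2 kcal/mol higher than counted from the separated molecules. The depth of the complex is no sharp number here: in a double-zeta basis close partners borrow each other's basis functions, and that lowers both the complex and the transition state by a few kcal/mol against the separated molecules.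

What do other levels give on the same structures? With the saddle point and the minima on both sides kept as optimised at B3LYP-D3(BJ)/def2-SVP, the barrier in electronic energy above the separated molecules in the gas phase comes to 10.5 kcal/mol at B3LYP-D3(BJ)/def2-SVP, 10.4 kcal/mol at M06-2X/6-31G(d), 9.8 kcal/mol at PBE0-D3(BJ)/def2-TZVP, 15.7 kcal/mol at ωB97X-D/def2-TZVP and 13.1 kcal/mol at ωB97M-V/def2-TZVP. Each value can now be set against the one from the level of the geometry, one pair at a time. For the first pair, going from B3LYP-D3(BJ)/def2-SVP to M06-2X/6-31G(d)//B3LYP-D3(BJ)/def2-SVP, in electronic energy in the gas phase, moves the barrier, counted from the separated molecules, by 0.1 kcal/mol: the two values count as about the same. For the second pair, going from B3LYP-D3(BJ)/def2-SVP to PBE0-D3(BJ)/def2-TZVP//B3LYP-D3(BJ)/def2-SVP, in electronic energy in the gas phase, moves the barrier, counted from the separated molecules, by 0.7 kcal/mol: the two values count as about the same. For the third pair, going from B3LYP-D3(BJ)/def2-SVP to ωB97X-D/def2-TZVP//B3LYP-D3(BJ)/def2-SVP, in electronic energy in the gas phase, raises the barrier, counted from the separated molecules, by 5.2 kcal/mol.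

The medium comes last. In the first continuum model, the barrier, counted from the separated molecules, falls by 1.7 kcal/mol on the way from the gas phase into a conductor-like polarizable continuum model of acetonitrile, at B3LYP-D3(BJ)/def2-SVP, in electronic energy. In the second, the barrier, counted from the separated molecules, falls by 2.1 kcal/mol on the way from the gas phase into the SMD (solvation model based on density) continuum model of acetonitrile, at B3LYP-D3(BJ)/def2-SVP, in electronic energy. In the third, the barrier, counted from the separated molecules, moves by 0.9 kcal/mol on the way from the gas phase into a conductor-like polarizable continuum model of toluene, at B3LYP-D3(BJ)/def2-SVP, in electronic energy: the two values count as about the same.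

What remains is where the step leads, which is to `FC(F)(F)[C@H]1O[C@@H]2C=C(c3ccccc3)[C@H]1O2`. The step has a reaction energy of 3.2 kcal/mol between the minima at the two ends of the path, in electronic energy at B3LYP-D3(BJ)/def2-SVP in the gas phase. The step also has a reaction energy of -2.9 kcal/mol between the minima at the two ends of the path, in electronic energy at ωB97M-V/def2-TZVP//B3LYP-D3(BJ)/def2-SVP in the gas phase.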